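I start with the ring of atoms in which the bonds change, and for that I need the drawing: `F[B-:3](F)([CH2:6][CH:4]=[CH2:9])[N+:2](CC1OCCO1)=[CH2:5]>>F[B:3](F)[N:2](CC1OCCO1)[CH2:5][CH2:9][CH:4]=[CH2:6]`. At the saddle point the ring has six atoms: B3, N2, C5, C9, C4 and C6. That ring is a chair. Now I walk round it. C9-C5 forms. C6-B3 breaks. C4-C6 rises to a double bond. C9-C4 drops to a single bond. N2-C5 drops to a single bond. Both fluorines stay on B3, and the side chain with its two ring oxygens stays on N2. The step drawn here, read from left to right, is a transfer of the allyl group from boron to the imine carbon within the adduct of an allylborane with an imine, over a ring of six, giving an aminoborane.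

I fix the geometry now. The saddle point and the minima on both sides were optimised at B3LYP-D3(BJ)/def2-SVP. Every other level is a single point on those geometries. How high is the barrier at the geometry's own level? What does each other level do to that number? And where does the product lie at each level? Here the level is B3LYP-D3(BJ)/def2-SVP in the gas phase, energies are told in electronic energy and a barrier is measured from the reactant at its lowest located minimum, save where something else is named.

I hold the geometries still and change the level alone. For this saddle point, from B3LYP-D3(BJ)/def2-SVP to B3LYP/6-31G(d)//B3LYP-D3(BJ)/def2-SVP the barrier, counted from the reactant at its lowest located minimum, rises by 3.7 kcal/mol; both barriers are in electronic energy in the gas phase. I move to another functional with the same basis set: from B3LYP-D3(BJ)/def2-SVP to M06-2X/6-31G(d)//B3LYP-D3(BJ)/def2-SVP the barrier, counted from the reactant at its lowest located minimum, rises by 2.2 kcal/mol; both barriers are in electronic energy in the gas phase. Then I keep that functional and change the basis set: from B3LYP-D3(BJ)/def2-SVP to M06-2X/6-311+G(d,p)//B3LYP-D3(BJ)/def2-SVP the barrier, counted from the reactant at its lowest located minimum, rises by 3.9 kcal/mol; both barriers are in electronic energy in the gas phase. One level remains: from B3LYP-D3(BJ)/def2-SVP to ωB97X-D/def2-TZVP//B3LYP-D3(BJ)/def2-SVP the barrier, counted from the reactant at its lowest located minimum, rises by 4.1 kcal/mol; both barriers are in electronic energy in the gas phase.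

Now I want the barriers themselves, in the same order. The calculation gives a 5.5 kcal/mol barrier at B3LYP-D3(BJ)/def2-SVP in the gas phase, in electronic energy, above the reactant at its lowest located minimum. Next in line stands a 9.2 kcal/mol barrier at B3LYP/6-31G(d)//B3LYP-D3(BJ)/def2-SVP in the gas phase, in electronic energy, above the reactant at its lowest located minimum. Then comes a 7.7 kcal/mol barrier at M06-2X/6-31G(d)//B3LYP-D3(BJ)/def2-SVP in the gas phase, in electronic energy, above the reactant at its lowest located minimum. The step then shows a 9.4 kcal/mol barrier at M06-2X/6-311+G(d,p)//B3LYP-D3(BJ)/def2-SVP in the gas phase, in electronic energy, above the reactant at its lowest located minimum. The list closes with a 9.6 kcal/mol barrier at ωB97X-D/def2-TZVP//B3LYP-D3(BJ)/def2-SVP in the gas phase, in electronic energy, above the reactant at its lowest located minimum.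

I turn to the far end of the path. In the product, C6 is a methylene end, doubly bonded to C4, and B3 still sits on N2. How does that product lie against the reactant? I keep the order of levels. The step carries a -25.5 kcal/mol reaction energy at B3LYP-D3(BJ)/def2-SVP in the gas phase, in electronic energy, between the reactant and the product, each at its lowest located minimum. Next stands a -24.0 kcal/mol reaction energy at B3LYP/6-31G(d)//B3LYP-D3(BJ)/def2-SVP in the gas phase, in electronic energy, between the reactant and the product, each at its lowest located minimum. Then comes a -26.7 kcal/mol reaction energy at M06-2X/6-31G(d)//B3LYP-D3(BJ)/def2-SVP in the gas phase, in electronic energy, between the reactant and the product, each at its lowest located minimum. Beside it I place a -24.0 kcal/mol reaction energy at M06-2X/6-311+G(d,p)//B3LYP-D3(BJ)/def2-SVP in the gas phase, in electronic energy, between the reactant and the product, each at its lowest located minimum. The step closes with a -26.2 kcal/mol reaction energy at ωB97X-D/def2-TZVP//B3LYP-D3(BJ)/def2-SVP in the gas phase, in electronic energy, between the reactant and the product, each at its lowest located minimum.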